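`FC(F)(F)[C:6]1=[CH:3][C@@H:1](F)[O:2]1>>FC(F)(F)[C:6](/[CH:3]=[CH:1]/F)=[O:2]`

`CO[C@@H:1]1[CH:3]=[C:6](C(F)(F)F)[O:2]1>>CO/[CH:1]=[CH:3]/[C:6](C(F)(F)F)=[O:2]`

Each of the two reactions drawn here, read from left to right, is a four-electron ring opening of a 2H-oxete.

The single change between the two structures is the group on C1: a fluoro group in the fluoro member, a methoxy group in the methoxy member. The rest of the two reactants is identical. Each is a four-membered ring of one oxygen and three carbons, and the ring carries a trifluoromethyl group. The ring atoms run C1, O2, C6, C3 and back to C1. C1 is the saturated ring carbon: it is bonded to O2 and C3 and bears a hydrogen and the varied group. C6 bears the trifluoromethyl group and is doubly bonded to C3. In both reactions one bond breaks, O2-C1, and no new pair of atoms becomes bonded. As drawn, O2-C6 rises to a double bond, C3-C1 rises to a double bond, and C6-C3 drops to a single bond. The varied group therefore sits directly on an atom of the breaking bond. Each product is an open-chain trifluoromethyl ketone, with O2 as the carbonyl oxygen on C6. A trans double bond joins C3 and C1, and C1 keeps the fluoro group in the fluoro member and the methoxy group in the methoxy member.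

Two barriers that lie 1.0 kcal/mol or less apart count as too close to call; the numbers compared are electronic energies in the gas phase; either member's barrier starts from the reactant at its lowest located minimum; one set of geometries, from B3LYP-D3(BJ)/def2-SVP, serves both levels.

The barriers at M06-2X/def2-TZVP are 23.1 kcal/mol for the fluoro member and 13.4 kcal/mol for the methoxy member; between the two lies a gap of 9.7 kcal/mol, the methoxy member being the lower.

For the fluoro member the barrier at ωB97M-V/def2-TZVP is 20.5 kcal/mol, for the methoxy member it is 11.3 kcal/mol: the two lie 9.2 kcal/mol apart, and the methoxy member has the lower barrier.

With the change of level the fluoro member's barrier moves by -2.6 kcal/mol and the methoxy member's by -2.1 kcal/mol; the methoxy member's barrier less the fluoro member's makes a gap of -9.7 kcal/mol before the change and of -9.2 kcal/mol after, a move of 0.5 kcal/mol.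

Taking the counted pairs of the class together, 368 pairs of 264 reactions, the sizes of the moves have these medians: 2.6 kcal/mol for a barrier, 0.2 kcal/mol for a gap; for eight of ten gaps the move is 0.4 kcal/mol or less; counted over the 296 pairs whose gap is called at M06-2X/def2-TZVP: the same order at ωB97M-V/def2-TZVP in 288, the other order in none, too close to call in 8; this pair is one of those counted.

As for a further pair of this class, the gap at M06-2X/def2-TZVP stands for the gap at ωB97M-V/def2-TZVP, give or take 0.4 kcal/mol in eight cases of ten; a single barrier is another matter: its median move, 2.6 kcal/mol, is at least twice the gap's, 0.2 kcal/mol; none of these numbers says how accurate either level is.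

For this pair the gap's move is 0.5 kcal/mol: beyond the 0.4 kcal/mol that covers eight cases of ten; the methoxy member has the lower barrier at M06-2X/def2-TZVP and at ωB97M-V/def2-TZVP alike: the order holds.

How often such an estimate holds was counted on some computed cases of the class; for further cases it may hold less often.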